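Which bonds change when this ring gives up its sulfur, and what sits at the atoms involved?

Take the drawing first: `C[Si](C)(C)[C:5]1=[CH:1][CH2:4][S:7](=O)(=O)[C@H:3]1C>>C[Si](C)(C)/[C:5](=[CH:3]\C)[CH:1]=[CH2:4].O=[S:7]=O`. On the left, C3 carries a methyl group and one hydrogen and is a stereocentre, C4 carries two hydrogens, and S7, bonded to both of them, bears two oxygens. Next to C3 stands C5 with its trimethylsilyl group, and next to C4 stands C1 with one hydrogen.

As drawn, from left to right, this step is a cheletropic loss of sulfur dioxide from a 3-sulfolene to a diene.

The molecule on the left is a five-membered ring of four carbons and one sulfur. On the right stand two molecules. One is sulfur dioxide, made of S7 and its two oxygens, with no bond to carbon. The other is the diene, its four carbons C3, C5, C1 and C4 linked in that order, with a methylene group at the C4 end. Two bonds break: C3-S7 breaks and C4-S7 breaks. Among the carbons, C3-C5 rises to a double bond and C1-C4 rises to a double bond, while C5-C1, the double bond of the ring, drops to a single bond.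

All energies are electronic energies in the gas phase; reaction energies are differences between the separate, relaxed molecules of the two sides; one set of geometries, optimised at B3LYP-D3(BJ)/def2-SVP, serves both levels.

The reaction energy of this step is 15.0 kcal/mol at B3LYP-D3(BJ)/def2-SVP, 19.0 kcal/mol at B3LYP-D3(BJ)/def2-TZVP: a shift of +4.0 kcal/mol.

In this class, with 493 steps counted, the same change of level shifts the reaction energy by +4.1 kcal/mol in the median, by +2.3 kcal/mol to +5.6 kcal/mol in eight of ten; this step is among those counted and lies inside that span.

On a further step of the class, the reaction energy at B3LYP-D3(BJ)/def2-TZVP is estimated as the one at B3LYP-D3(BJ)/def2-SVP plus 4.1 kcal/mol, give or take 1.8 kcal/mol, as far as that span reaches from the median; what the margin covers is the shift's spread among the counted steps, not the error of either level.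

On this step: 15.0 kcal/mol plus 4.1 kcal/mol gives 19.1 kcal/mol, where B3LYP-D3(BJ)/def2-TZVP gives 19.0 kcal/mol, 0.1 kcal/mol away, inside the margin.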